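Which bonds have to be made and which broken? You read that from the labels in this drawing: `CC[n:7]1[n:8][c:3](-c2ccc(Cl)cc2)[o:4][c:2]1=O>>CC[N-:7][N+:8]#[C:3]c1ccc(Cl)cc1.O=[C:2]=[O:4]`. The step drawn here, read from left to right, is a loss of carbon dioxide from a 1,3,4-oxadiazol-2(3H)-one to a nitrile imine.

Start with what is gone. C3-O4 breaks, and N7-C2 breaks, so the ring on the left opens at two places. And what is new on the right? Look for a pair of atoms that is joined on the product side and apart on the reactant side, and you find none. The new bonding lies between partners that were already joined: C2-O4 rises to a double bond, and C3-N8 rises to a triple bond.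

What is the molecule on the left? It is `CC[n:7]1[n:8][c:3](-c2ccc(Cl)cc2)[o:4][c:2]1=O`, a five-membered ring that runs N7, N8, C3, O4, C2 and closes from C2 back to N7. C2 is a carbonyl carbon with an oxygen outside the ring. N7 carries an ethyl group, C3 carries a para-chlorophenyl group, and N8 carries no substituent.

And on the right? One product is `CC[N-:7][N+:8]#[C:3]c1ccc(Cl)cc1`, an open chain of three atoms, N7, N8 and C3. As drawn, N7 has a formal negative charge and N8 a formal positive charge. The other product is `O=[C:2]=[O:4]`, with C2 in the middle, doubly bonded to O4 on one side and to the former carbonyl oxygen on the other.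

Reaction energies are differences between the separate, relaxed molecules of the two sides; one set of geometries, optimised at B3LYP-D3(BJ)/def2-SVP, serves both levels; all energies are electronic energies in the gas phase. At B3LYP-D3(BJ)/def2-SVP this step's reaction energy is 49.9 kcal/mol; at B3LYP-D3(BJ)/def2-TZVP it is 42.1 kcal/mol, a shift of -7.8 kcal/mol. Within the class, over 111 counted steps, the shift has a median of -7.5 kcal/mol, eight of ten from -7.9 kcal/mol to -6.9 kcal/mol; among those counted, this step lies inside that span. For a further step in this class, take 7.5 kcal/mol off its reaction energy at B3LYP-D3(BJ)/def2-SVP to estimate the one at B3LYP-D3(BJ)/def2-TZVP, with a margin of 0.6 kcal/mol, as far as that span reaches from the median; such a margin covers the move from one level to the other and says nothing of the error left at the second. On this step: 49.9 kcal/mol less 7.5 kcal/mol gives 42.4 kcal/mol; the calculation at B3LYP-D3(BJ)/def2-TZVP has 42.1 kcal/mol, 0.3 kcal/mol away, inside the margin.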